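The forecaster in this case could see the structures, the bonds that change, the level and the medium; it could see no energy, no distance and no bond order of the calculation. The step as drawn is `[CH2:1]=[S+:9][O-:4].O=C(C(F)(F)F)[C:3]1=[CH:2]CCC1>>O=C(C(F)(F)F)[C@@:3]12CCC[C@@H:2]1[O:4][S:9][CH2:1]2`. The step drawn here, read from left to right, is a 1,3-dipolar cycloaddition of a sulfine (a thiocarbonyl oxide) to an alkene. The ring that holds the reacting double bond sits under the dipole's middle atom, and the group on that ring's reacting carbon points away from that atom. In the labels of the drawing, partner A is `[CH2:1]=[S+:9][O-:4]`, which bears C1, O4 and S9, and partner B is `O=C([C:3]1=[CH:2]CCC1)C(F)(F)F`, which bears C2 and C3.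

The drawing alone settles a good deal. C1 is the methylene carbon of partner A and is bound to S9, which is also bound to O4. Partner B is a ring of five carbons. Its double bond joins C3 and C2, C3 bears the trifluoroacetyl group, and C2 bears a hydrogen. Two bonds form, C1-C3 and O4-C2, and the drawn product holds a new ring of five atoms: C1, C3, C2, O4 and S9. C3-C2 drops to a single bond, and so does C1-S9.

The forecaster reasoned that the trifluoroacetyl group on C3 would lower the empty orbital of the alkene and polarise it toward C2. It reasoned that O4 should lead the attack on C2 in the manner of a conjugate addition. It expected the approach of C1 to be the harder one because C3 would become a fully substituted carbon. It expected O4-C2 to be the shorter of the two forming bonds at the transition state. The forecaster reasoned that the withdrawing group should lower the barrier and that the new quaternary centre should raise it somewhat. It concluded that both bonds would be only partly formed and that the transition state would sit in the middle of the path.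

The calculation is best taken up with the geometry. In its transition state the reacting atoms form a ring of five atoms, and the carbonyl group on C3 is s-cis: its oxygen lies on the same side of its bond to C3 as the double bond C3-C2. The optimised structure has a C1-C3 distance of 2.42 Å at the transition state. The forecast of 2.40 Å for C1-C3 came out 0.02 Å too short, which counts as a hit. The second new contact shows an O4-C2 distance of 1.94 Å. The forecast of 2.10 Å for O4-C2 came out 0.16 Å too long. For scale, the path finishes with a C1-C3 distance of 1.56 Å at the product end of the path and an O4-C2 distance of 1.42 Å.

Distances are one measure of progress, and bonding is another. Bond orders are Wiberg bond orders in the IAO basis and charges are IAO charges, at B3LYP-D3(BJ)/def2-SVP. The two new contacts carry a bond order of 0.28 for C1-C3 at the transition state and a bond order of 0.44 for O4-C2. Inside the partners the same structure carries a bond order of 1.44 for C1-S9, a bond order of 1.32 for C3-C2 and a bond order of 1.09 for S9-O4. C1-C3 has covered 29% of the way to its product bond order, and O4-C2 has covered 45% of the way to its product bond order. The two forming bonds have made 37% of their change in bond order on average. The blind forecast that the transition state would be central does not hold: this is an early transition state. Along the path the bonds change in one stage.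

The two ends of partner A are the atoms to watch next. The calculation has C1 with a charge of -0.55 e at the reactant end of the path, then C1 with a charge of -0.43 e at the transition state. The oxygen end goes from O4 with a charge of -0.78 e at the reactant end of the path to O4 with a charge of -0.66 e at the transition state. Taken as whole molecules, the partners show a net charge of 0.02 e on partner A at the transition state and a net charge of -0.02 e on partner B at the transition state. Their frontier orbitals can be set side by side as well. Partner A has the HOMO of partner A at -7.3 eV at B3LYP-D3(BJ)/def2-SVP and the LUMO of partner A at -2.3 eV at B3LYP-D3(BJ)/def2-SVP, and partner B has the HOMO of partner B at -7.4 eV at B3LYP-D3(BJ)/def2-SVP and the LUMO of partner B at -2.3 eV at B3LYP-D3(BJ)/def2-SVP. The gap from the HOMO of partner A to the LUMO of partner B at B3LYP-D3(BJ)/def2-SVP, 4.9 eV, and the gap from the HOMO of partner B to the LUMO of partner A at B3LYP-D3(BJ)/def2-SVP, 5.1 eV, are about the same.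

Energies remain, and energies are given in electronic energy at ωB97X-D/def2-TZVP//B3LYP-D3(BJ)/def2-SVP in the gas phase, unless something else is named, and a barrier is counted from the complex of the two partners. On the cost of reaching the transition-state shapes, the electronic distortion energy of partner A at B3LYP-D3(BJ)/def2-SVP in the gas phase, 12.0 kcal/mol, and that of partner B, 11.6 kcal/mol, are about the same. The 12.0 kcal/mol of electronic energy to distort partner A, the 11.6 kcal/mol of electronic energy to distort partner B and the electronic interaction energy of -18.6 kcal/mol between them add up to the barrier of 5.0 kcal/mol in electronic energy above the separated molecules at B3LYP-D3(BJ)/def2-SVP in the gas phase. Across the whole step the calculation finds a -23.4 kcal/mol reaction energy in electronic energy between the minima at the two ends of the path at ωB97X-D/def2-TZVP//B3LYP-D3(BJ)/def2-SVP in the gas phase. Last comes the climb itself, a 24.5 kcal/mol barrier in electronic energy above the complex of the two partners at ωB97X-D/def2-TZVP//B3LYP-D3(BJ)/def2-SVP in the gas phase. The blind forecast of 14.0 kcal/mol for the barrier in electronic energy above the complex of the two partners at ωB97X-D/def2-TZVP//B3LYP-D3(BJ)/def2-SVP in the gas phase came out 10.5 kcal/mol too low.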